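`C=CC[N+:2](=[CH2:4])[O-:7].FC(F)(F)[CH:8]=[CH2:9]`

The bonds to be made are C4-C8 and O7-C9, as drawn in `C=CC[N+:2](=[CH2:4])[O-:7].FC(F)(F)[CH:8]=[CH2:9]>>C=CC[N:2]1[CH2:4][C@H:8](C(F)(F)F)[CH2:9][O:7]1`. As drawn, from left to right, this step is a 1,3-dipolar cycloaddition of a nitrone to an alkene. The nitrone `C=CC[N+:2](=[CH2:4])[O-:7]` carries a formal positive charge on N2 and a formal negative charge on O7. N2 bears three groups: the methylene carbon C4, joined by a double bond; the oxygen O7, joined by a single bond; and an allyl group, joined through its methylene carbon. O7 has no other bonded partner. The alkene `[CH2:9]=[CH:8]C(F)(F)F` has its double bond between C8 and C9; C8 carries one hydrogen and the trifluoromethyl group, and C9 is a methylene end. The new carbon-carbon bond joins the nitrone's carbon to the alkene carbon that bears the trifluoromethyl group, and the new carbon-oxygen bond joins the nitrone's oxygen to the methylene end. The product `C=CC[N:2]1[CH2:4][C@H:8](C(F)(F)F)[CH2:9][O:7]1` is a saturated five-membered ring with the atoms N2, C4, C8, C9 and O7 in that sequence, O7 closing back onto N2. C4-N2 drops to a single bond, and C8-C9 drops to a single bond. N2 and O7 carry no formal charge in the product. C8 is a stereocentre there, drawn with one configuration. Each reaction energy is taken between the separate, relaxed molecules of the two sides; the energies are electronic, in the gas phase; one set of geometries, optimised at B3LYP-D3(BJ)/def2-SVP, serves both levels. At B3LYP-D3(BJ)/def2-SVP this step's reaction energy is -35.1 kcal/mol; at B3LYP-D3(BJ)/def2-TZVP it is -26.9 kcal/mol: a shift of +8.2 kcal/mol. Over 482 counted steps of this class, the median shift is +7.3 kcal/mol and eight of ten fall between +6.2 kcal/mol and +8.4 kcal/mol; this step is among those counted and lies inside that span. With a further step of this class in hand, the class's rule gives its reaction energy at B3LYP-D3(BJ)/def2-TZVP as the one at B3LYP-D3(BJ)/def2-SVP plus 7.3 kcal/mol, usually to within 1.1 kcal/mol, that span's farthest reach from its median; the margin tells how well the one level can stand in for the other in this class, not how accurate either is. For this step the rule yields -35.1 kcal/mol plus 7.3 kcal/mol, that is -27.8 kcal/mol; the calculation at B3LYP-D3(BJ)/def2-TZVP has -26.9 kcal/mol, a gap of 0.9 kcal/mol, inside the margin.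

How often such an estimate holds was counted on some computed cases of the class; for further cases it may hold less often.

With the geometries unchanged, a better level, ωB97M-V/def2-TZVP, gives this step a reaction energy of -37.6 kcal/mol.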